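Question: for the step `CC(C)/[CH:9]=[S+:8]/[O-:5].C[C:2]#[C:3]c1ncco1>>CC(C)[C@H:9]1[S:8][O:5][C:2](C)=[C:3]1c1ncco1`, how do the barriers from two kinds of calculation on one set of geometries differ, and what is to be allowed for on a next step of the same class? Answer: two bonds have to be made, C9-C3 and O5-C2. The double bond C9-S8 drops to a single bond, and the triple bond C3-C2 becomes a double bond. As drawn, from left to right, this step is a 1,3-dipolar cycloaddition of a sulfine (a thiocarbonyl oxide) to an alkyne. This sulfine has two forms, and this step starts from the one with the larger group on carbon across from the oxygen; its barrier and reaction energy count from that form alone. The sulfine `CC(C)/[CH:9]=[S+:8]/[O-:5]` has a carbon, C9, that carries one hydrogen and an isopropyl group and is doubly bonded to S8, and S8 carries O5; as drawn, S8 has a formal positive charge and O5 a formal negative charge. The alkyne `C[C:2]#[C:3]c1ncco1` has a methyl group on C2 and, on C3, an oxazole ring joined through its carbon between nitrogen and oxygen. The product `C[C:2]1=[C:3](c2ncco2)[C@@H:9](C(C)C)[S:8][O:5]1` has a new five-membered ring of C9, S8, O5, C2 and C3, with a double bond between C2 and C3. In it C9 is a stereocentre bearing hydrogen, the isopropyl group, S8 and C3, and S8 and O5 are formally neutral. The geometries come from B3LYP-D3(BJ)/def2-SVP; the barriers, electronic energies in the gas phase, count from the complex of the two partners. This step's barrier reads 18.2 kcal/mol at B3LYP-D3(BJ)/def2-SVP and 23.4 kcal/mol at B3LYP-D3(BJ)/def2-TZVP, a move by +5.2 kcal/mol. Over 50 steps of the class, computed alike, that change has a median of +4.8 kcal/mol; its middle eight tenths run from +3.8 kcal/mol to +5.7 kcal/mol: this step lies inside that span. Add the class's median to a barrier at B3LYP-D3(BJ)/def2-SVP: in eight of ten or more of these steps the sum lay within 1.0 kcal/mol of the barrier at B3LYP-D3(BJ)/def2-TZVP; on a next step of the class allow for as much. Taken as it is, this step's barrier at B3LYP-D3(BJ)/def2-SVP misses the one at B3LYP-D3(BJ)/def2-TZVP by 5.2 kcal/mol; the class's median added gives a sum of 23.0 kcal/mol, 0.4 kcal/mol away: within the allowance. This step belongs to the 50 steps counted.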